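The bonds that have to be made and broken in `Cc1ccc(-c2ccc(-[c:3]3[n:9][n:4][n:2](C)[n:5]3)o2)cc1>>Cc1ccc(-c2ccc([C:3]#[N+:5][N-:2]C)o2)cc1.[N:9]#[N:4]` are C3-N9 and N2-N4, which both break; every other change lies between atoms already bonded. The step drawn here, read from left to right, is a loss of dinitrogen from a 2,5-disubstituted tetrazole to a nitrile imine. The reactant `Cc1ccc(-c2ccc(-[c:3]3[n:9][n:4][n:2](C)[n:5]3)o2)cc1` holds a five-membered ring of one carbon and four nitrogens, running C3, N9, N4, N2, N5 and back to C3. N2 carries a methyl group. C3 carries a furan ring through the furan carbon adjacent to oxygen, and the furan carbon on the other side of that oxygen carries a para-methylphenyl group. The reactant is drawn with no formal charges. Cutting C3-N9 and N2-N4 takes the N4-N9 unit out of the ring, and it departs as dinitrogen `[N:9]#[N:4]`, in which N4 and N9 share a triple bond and carry no substituent. The ring is open in the same step, and C3, N5 and N2 make up a chain in `C[N-:2][N+:5]#[C:3]c1ccc(-c2ccc(C)cc2)o1`. New in this product are the triple bond between C3 and N5, a formal positive charge on N5 and a formal negative charge on N2. C3 now bears N5 and the furan carbon, and N2 bears N5 and the methyl group. The two formal charges cancel, and the product is a neutral molecule. Gas phase, electronic energies, barriers from the minimum at the reactant end of the path; the geometries come from B3LYP-D3(BJ)/def2-SVP. This step's barrier reads 43.4 kcal/mol at B3LYP-D3(BJ)/def2-SVP and 51.2 kcal/mol at ωB97M-V/def2-TZVP, a move by +7.8 kcal/mol. That move has a median of +7.6 kcal/mol in its class (64 steps computed alike) and runs from +7.2 kcal/mol to +8.0 kcal/mol in eight of ten: this step lies inside that span. For a next step computed alike expect the barrier at ωB97M-V/def2-TZVP within 0.4 kcal/mol of its barrier at B3LYP-D3(BJ)/def2-SVP plus the class's median: the sum lay that near in eight of ten or more of the steps counted. On this step itself the barrier at B3LYP-D3(BJ)/def2-SVP lies 7.8 kcal/mol from the one at ωB97M-V/def2-TZVP; the median added brings it to 51.0 kcal/mol, 0.2 kcal/mol away: within the allowance. This step is itself among the 64 steps counted.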